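The two partners can be read directly from their drawings. In `C[C:7]#[N+:2][N-:8]c1ccccc1` the chain of reacting atoms runs C7, N2, N8: C7 bears a methyl group, N8 bears a phenyl ring, and N2 between them bears no substituent. The formal charges stand as drawn, positive on N2 and negative on N8. In `C[CH:9]=[CH2:4]` the double bond joins C9 and C4: C9 carries a methyl group and one hydrogen, while C4 is a bare methylene end. The two termini of the chain are unlike, and so are the two ends of the double bond, so two orientations exist.

Both orientations start from the same pair of molecules and differ in which end meets which. The path named substituted carbon at carbon is drawn as `C[C:7]#[N+:2][N-:8]c1ccccc1.C[CH:9]=[CH2:4]>>C[C:7]1=[N:2][N:8](c2ccccc2)[CH2:4][C@H:9]1C`. Here C7-C9 and N8-C4 form, and the methyl-bearing C9 ends up bonded to C7, giving `CC1=NN(c2ccccc2)C[C@H]1C`. The path named substituted carbon at nitrogen is drawn as `C[C:7]#[N+:2][N-:8]c1ccccc1.C[CH:9]=[CH2:4]>>C[C:7]1=[N:2][N:8](c2ccccc2)[C@H:9](C)[CH2:4]1`. Here the alkene is turned round: C7-C4 and N8-C9 form, and C9 ends up bonded to N8, giving `C[C:7]1=[N:2][N:8](c2ccccc2)[C@H:9](C)[CH2:4]1`. Two bonds form on either path. On either path C9-C4 drops to a single bond. Each drawn product holds a ring of five atoms, made up of C7, N2, N8 and the two alkene carbons, with a double bond between C7 and N2.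

The forecaster reasoned that the methyl on C9 would be a weak donor and that the reactive orbital of the alkene would be largest on C4. It thought that the accepting orbital of the other partner would be concentrated on C7 and that the lone pair of N8 would be partly spread into the phenyl ring. Matching these large coefficients would pair C7 with C4 and would leave N8 to bond with C9. The forecaster argued that the carbon-carbon bond would be the more developed of the two new bonds at the transition state. It reasoned that this bond would find the most room at the bare C4. The forecaster expected that the substituted carbon at nitrogen path would have the lower barrier. It judged that the gap could be stated as a single figure.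

The setting, unless another is named: electronic energy, ωB97M-V/def2-TZVP//B3LYP-D3(BJ)/def2-SVP, the gas phase, with a barrier measured from the separated molecules. On the ordering of the two barriers, the blind forecast that the substituted carbon at nitrogen path would have the lower barrier holds: the barrier in electronic energy above the separated molecules at ωB97M-V/def2-TZVP//B3LYP-D3(BJ)/def2-SVP in the gas phase on the substituted carbon at carbon path, 6.8 kcal/mol, is higher than that on the substituted carbon at nitrogen path, 5.5 kcal/mol. The blind forecast of 2.5 kcal/mol for the gap by which the substituted carbon at nitrogen path would lie below the other, both barriers taken in electronic energy above the separated molecules at ωB97M-V/def2-TZVP//B3LYP-D3(BJ)/def2-SVP in the gas phase, came out 1.2 kcal/mol too large, which counts as a hit. In the calculation, the barrier in electronic energy above the separated molecules at ωB97M-V/def2-TZVP//B3LYP-D3(BJ)/def2-SVP in the gas phase of the substituted carbon at nitrogen path lies 1.3 kcal/mol below that of the substituted carbon at carbon path. The substituted carbon at nitrogen path is favoured over the substituted carbon at carbon path, of the paths computed.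

What remains is the geometry at the two saddle points. Both share one shape, with the reacting atoms forming a ring of five atoms. The optimised structure for the pair C7-C9 and N8-C4 shows lengths of 2.30 Å for C7-C9 and 2.46 Å for N8-C4 at the transition state of the substituted carbon at carbon path. The pair C7-C4 and N8-C9 has lengths of 2.31 Å for C7-C4 and 2.51 Å for N8-C9 at the transition state of the substituted carbon at nitrogen path. The bond orders are of Wiberg's kind, in the IAO basis, at B3LYP-D3(BJ)/def2-SVP. Measured in these terms, the two paths are about the same in the mean share of their change in bond order that the two forming bonds have made and the synchronicity, all at the transition state. Along the reaction coordinate, the transition state is early in both paths.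

Turning from the saddle points to the drawn products, the reaction energy in electronic energy between the separate, relaxed molecules of the two sides at ωB97M-V/def2-TZVP//B3LYP-D3(BJ)/def2-SVP in the gas phase on the substituted carbon at nitrogen path, -69.5 kcal/mol, is lower than that on the substituted carbon at carbon path, -68.3 kcal/mol. A final comparison repeats the barriers with the method that supplied the geometries, and there the barrier in electronic energy above the separated molecules at B3LYP-D3(BJ)/def2-SVP in the gas phase on the substituted carbon at carbon path, 3.4 kcal/mol, is higher than that on the substituted carbon at nitrogen path, 2.0 kcal/mol.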